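`COC(=O)O[C:8]1=[CH:3][CH:9]=[CH:6][C@H:5]1[SiH3:7]`

Question: when the silyl group passes from C5 to C8 of this ring, how do the bonds change, and how high is the barrier?

Si7-C8 forms and Si7-C5 breaks. The step as drawn is `COC(=O)O[C:8]1=[CH:3][CH:9]=[CH:6][C@H:5]1[SiH3:7]>>COC(=O)O[C@:8]1([SiH3:7])[CH:3]=[CH:9][CH:6]=[CH:5]1`.

The reactant is a five-membered carbon ring. Going round it, the atoms are C8, C3, C9, C6 and C5, and C5 closes back onto C8. On the left of the arrow, C5 bears a hydrogen and the silyl group, C8 bears the oxygen of the methyl carbonate group, and the ring double bonds are C8-C3 and C9-C6. On the right, C8 bears the silyl group as well as that oxygen, C5 keeps its hydrogen, and the ring double bonds are C3-C9 and C5-C6. So C5-C6 rises to a double bond and C3-C9 rises to a double bond, while C8-C3 drops to a single bond and C9-C6 drops to a single bond. No bond of the carbonate group changes. Silicon moves between two neighbouring ring carbons, and the four ring bonds between C8 and C5 all take part.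

The step drawn here, read from left to right, is a [1,5]-sigmatropic shift of a silyl group around a cyclopentadiene ring.

Several things are open. How many stages does the path have? Where on it does the transition state lie? How high is the barrier? And do Si7-C8 and Si7-C5 change together or one after the other?

For the energies, barriers are counted from the minimum at the reactant end of the path; unless something else is named they are given in electronic energy, in the gas phase, at B3LYP-D3(BJ)/def2-SVP. For the bonds, bond orders are Wiberg bond orders in the IAO basis.

The thing to look at along the path is silicon and its distance to each of the two ring carbons, C8 and C5. In the calculation, at 26% of the stretch of the path in which the bonds change the electronic energy at B3LYP-D3(BJ)/def2-SVP in the gas phase is 8.6 kcal/mol above the minimum at the reactant end of the path, with Si7-C8 at 2.47 Å (bond order 0.11), Si7-C5 at 1.98 Å (0.72).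

Now the place of the transition state on the path. The transition state comes at 59% of the stretch of the path in which the bonds change. Judged by how far the bond changes have come, the transition state is central.

How high is that saddle point? The calculation gives a barrier of 16.5 kcal/mol in electronic energy above the minimum at the reactant end of the path at B3LYP-D3(BJ)/def2-SVP in the gas phase. Beside it stands a barrier of 14.6 kcal/mol in electronic energy above the minimum at the reactant end of the path at ωB97M-V/def2-TZVP//B3LYP-D3(BJ)/def2-SVP in the gas phase.

Now the two bonds to silicon against each other: where along the stretch does each reach the middle of its change? Si7-C8 is half changed at 57% of the stretch of the path in which the bonds change, and Si7-C5 is half changed at 55% of that stretch. At the transition state, Si7-C5 and Si7-C8 are about equally far along.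

And the number of stages? The path has a single stage.

Past the saddle point, the same two distances from silicon are the thing to look at once more. On the computed path, at 97% of the stretch of the path in which the bonds change the electronic energy at B3LYP-D3(BJ)/def2-SVP in the gas phase is 9.9 kcal/mol above the minimum at the reactant end of the path, with Si7-C8 at 2.00 Å (bond order 0.73), Si7-C5 at 2.57 Å (0.08). The calculation puts the step as a whole at an 8.2 kcal/mol reaction energy in electronic energy between the minima at the two ends of the path at B3LYP-D3(BJ)/def2-SVP in the gas phase.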